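The drawn structures frame the case: `c1ccc2oc(=O)c(-c3nc4cnc(C)cn4[c:4]3[CH2:6]O)cc2c1.c12C([N:3]([O:7])C(c2cccc1)=O)=O>>c12c(cc(-c3[c:4](n4cc(ncc4n3)C)[CH:6]O)c(=O)o1)cccc2.[N:3]1(C(c2c(cccc2)C1=O)=O)[OH:7]`. On the left, the substrate carries C6 as a ring substituent, bonded to the ring carbon C4 and bearing a hydroxyl group and H6. The phthalimide oxyl carries O7 on N3. On the right, the former H6 is bonded to O7, and C6 bears the hydroxyl group and C4. The C6-H6 bond breaks and the H6-O7 bond forms.

The drawing shows a hydrogen atom transfer to the phthalimide N-oxyl radical.

The forecaster saw the drawings, the changing bonds, the method and what was asked, but no number. The forecaster reasoned that the new radical at C6 should be delocalised into the fused ring system. It also reasoned that this radical should receive lone-pair donation from the hydroxyl oxygen. The forecaster concluded that the C6-H6 bond should be unusually weak. It argued that polar effects should help the transition state, with the oxyl radical acting as an electrophile toward an electron-rich carbon donor. Nitroxyl-type radicals were nonetheless expected to be sluggish abstractors. Binding between the two partners would be partly lost at the transition state, which would offset some of the polar help. The forecaster judged that abstractions from activated benzylic positions should offer the closest guide to this barrier. For the geometry, the forecaster expected a nearly symmetric transfer. It reasoned that C6-H6 should be stretched beyond its normal length at the saddle point. The forecaster assumed oxygen-hydrogen bonds to be intrinsically short, so H6-O7 should stand above its final length there.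

Gas-phase electronic energy is meant, measured from the complex of the two partners. The neural network potential OrbMol v2 provided the energies and coordinates. The potential was fitted to ωB97M-V/def2-TZVPD. Each electronic energy holds a correction from a small network trained on similar steps at the potential's target DFT level.

Computed for this transfer is a barrier of 22.8 kcal/mol. The blind forecast of 10.0 kcal/mol for the barrier lies 12.8 kcal/mol under the calculated value. This step carries a reaction energy of -1.8 kcal/mol from the first minimum to the last, where the products lie together as one complex. Only one starting conformer and arrangement of the partners was followed.

The geometries come next, beginning with the two bonds beside the transferring hydrogen. The C4-C6 bond shows C4-C6 of length 1.49 Å at the path's reactant end, a C4-C6 distance of 1.45 Å in the transition structure and a C4-C6 distance of 1.38 Å at the path's product end. The N3-O7 bond shows an N3-O7 separation of 1.25 Å at the path's start, an N3-O7 distance of 1.32 Å at the transition state and an N3-O7 distance of 1.36 Å at the product end of the path.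

At the carbon that gives up the hydrogen, the calculation yields C6-H6 at 1.09 Å at the reactant end of the path and a C6-H6 distance of 1.27 Å in the transition state. The forecast of 1.27 Å for C6-H6 is exactly the calculated value.

At the receiving oxygen, the optimised structure of the product has H6-O7 of length 0.98 Å at the end of the path. The saddle point has an H6-O7 distance of 1.29 Å. The guess of 1.25 Å for H6-O7 is 0.04 Å shorter than the calculated value. Electronic energies include no zero-point energy, and a hydrogen moves in this step. Not drawn is a hydrogen bond at the end, from the former H6 to a carbonyl oxygen (four bonds from C4).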